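In `O=[S:1]1(=O)[CH2:5][CH:8]=[CH:9][C:4](c2ccc(F)cc2)=[CH:10][CH2:7]1>>O=[S:1]=O.Fc1ccc(/[C:4](=[CH:9]/[CH:8]=[CH2:5])[CH:10]=[CH2:7])cc1`, the bonds that have to break are C5-S1 and C7-S1, and no bond forms between atoms that were unbonded.

The step drawn here, read from left to right, is a cheletropic loss of sulfur dioxide from a 2,7-dihydrothiepine 1,1-dioxide to a hexa-1,3,5-triene whose middle double bond is cis along the chain.

What is the reactant? It is a single ring of seven atoms, running S1, C5, C8, C9, C4, C10, C7 and back to S1. S1 carries two doubly bonded oxygens and is joined to two ring carbons, C5 and C7, both methylene groups. The ring holds two double bonds, C8-C9 and C4-C10, and these are linked through the single bond C9-C4.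

What sits on the other ring carbons? C8, C9 and C10 each bear one hydrogen. C4 bears no hydrogen; it carries a phenyl ring with a fluorine para to the point of attachment.

Which carbon-carbon bonds change along the chain? C5-C8 rises to a double bond. C9-C4 rises to a double bond. C10-C7 rises to a double bond. C8-C9 drops to a single bond. C4-C10 drops to a single bond.

What comes out? Two molecules do: sulfur dioxide, which is S1 with its two oxygens and no carbon, and an open chain of six carbons. C5 and C7 are now the chain's two methylene ends, and the fluorinated phenyl ring stands on C4 of the new middle double bond.

One level throughout, B3LYP-D3(BJ)/def2-SVP, gas phase, geometries and harmonic frequencies included; in this class one molecule passes through the saddle point; each barrier is taken from the reactant at its lowest located minimum. At absolute zero the vibrations still hold energy, the zero-point energy; its change up to the saddle point corrects the electronic barrier. This step's barrier: 23.4 kcal/mol in electronic energy, 20.5 kcal/mol with zero-point energy; the correction is -2.9 kcal/mol. Counted over 109 of the class's steps, the correction has a median of -2.7 kcal/mol; the middle four fifths reach from -3.0 kcal/mol to -2.5 kcal/mol; the step told here lies inside that range. On a further step of the class take 2.7 kcal/mol off the electronic barrier and keep a margin of 0.3 kcal/mol: that held in at least four of five counted steps. On this step the rule predicts 20.7 kcal/mol, the calculation finds 20.5 kcal/mol, 0.2 kcal/mol away, inside the margin. This step's electronic barrier is better taken from ωB97M-V/def2-TZVP, which on the same geometries gives 40.2 kcal/mol.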